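Question: in the step `CS[c:2]1o[cH:3][cH:6][cH:5]1.c1csc([CH:4]=[O:1])c1>>CS[C@@:2]12O[C@@H:3]([CH:6]=[CH:5]1)[O:1][C@@H:4]2c1cccs1`, which bonds are new on the product side, which are gone, and what stands at the reacting atoms? The step drawn here, read from left to right, is a hetero-Diels-Alder reaction of a diene with a heterodienophile.

Answer: the first molecule is a furan with a methylthio group. C2 carries that group and is bonded to the ring oxygen and to C5. C3 is the other ring carbon bonded to that oxygen, and it carries one hydrogen. The second molecule is a thiophene aldehyde. C4 carries one hydrogen and the thiophene ring, and O1 is its carbonyl oxygen. The product is one bicyclic molecule with a six-membered ring, and the furan oxygen bridges that ring. Two bonds are new: C2-C4 forms, and C3-O1 forms. No bond breaks outright, but double bonds are gone: C4-O1 drops to a single bond, C2-C5 drops to a single bond, and C6-C3 drops to a single bond. C5-C6 rises to a double bond. On the product side, C2 carries the methylthio group, the bridging oxygen, C4 and C5. C3 carries one hydrogen, the bridging oxygen, O1 and C6. C4 carries one hydrogen, the thiophene ring, O1 and C2.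

Each reaction energy is taken between the separate, relaxed molecules of the two sides; only the level of the energy changes: the geometries are those of B3LYP-D3(BJ)/def2-SVP; all energies are electronic energies in the gas phase. The reaction energy of this step is 9.6 kcal/mol at B3LYP-D3(BJ)/def2-SVP, 15.1 kcal/mol at B3LYP-D3(BJ)/def2-TZVP; the shift is +5.5 kcal/mol. Among the 648 steps counted for this class, the shift has a median of +6.6 kcal/mol, eight of ten from +4.2 kcal/mol to +7.8 kcal/mol; among those counted, this step lies inside that span. On a further step of the class, the estimate of the reaction energy at B3LYP-D3(BJ)/def2-TZVP is the value at B3LYP-D3(BJ)/def2-SVP plus 6.6 kcal/mol, give or take 2.4 kcal/mol, as far as that span reaches from the median; the margin tells how well the one level can stand in for the other in this class, not how accurate either is. For this step the rule yields 9.6 kcal/mol plus 6.6 kcal/mol, that is 16.2 kcal/mol; the calculation at B3LYP-D3(BJ)/def2-TZVP has 15.1 kcal/mol; 1.1 kcal/mol apart, inside the margin. With the geometries unchanged, a better level, ωB97M-V/def2-TZVP, gives this step a reaction energy of +4.3 kcal/mol.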